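Read as drawn, the left side of `Cl[C:5]#[N+:2][N-:4]c1ccccc1.CO[C:8]#[CH:9]>>CO[c:8]1[c:5](Cl)[n:2][n:4](-c2ccccc2)[cH:9]1` carries a chlorine on C5 and a phenyl ring on N4, the two ends of the chain C5, N2, N4. The formal charges are plus on N2 and minus on N4. A methoxy group sits on C8 of the alkyne, and C9 bears a hydrogen. The step drawn here, read from left to right, is a 1,3-dipolar cycloaddition of a nitrile imine to an alkyne. Bonds C5-C8 and N4-C9 form, and the product holds a ring of five atoms: C5, N2, N4, C9 and C8.

The forecaster reasoned that the methoxy group should push electron density into the alkyne and build the larger orbital coefficient on C9. It reasoned that the chlorine should make C5 the most electrophilic end of the dipole. The natural match would therefore join C5 to C9. The forecaster judged the drawn pairing of C5 with C8 and N4 with C9 to be mismatched. It expected a barrier above that of the matched pairing. The forecaster expected a downhill step because two strong sigma bonds and an aromatic ring would replace one carbon-carbon pi bond and the cumulated pi system of the dipole.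

How high, then, is the climb? The setting, unless another is named: electronic energy, ωB97M-V/def2-TZVP//B3LYP-D3(BJ)/def2-SVP, the gas phase, with a barrier measured from the separated molecules. The calculation finds a barrier that comes to 5.7 kcal/mol above the separated molecules, in electronic energy at ωB97M-V/def2-TZVP//B3LYP-D3(BJ)/def2-SVP in the gas phase. The blind forecast of 12.0 kcal/mol for the barrier in electronic energy above the separated molecules at ωB97M-V/def2-TZVP//B3LYP-D3(BJ)/def2-SVP in the gas phase proved 6.3 kcal/mol too high.

One saddle point can carry several numbers, and the kind of energy comes first. Zero-point energy brings a barrier that comes to 6.0 kcal/mol above the separated molecules, in electronic energy with zero-point energy at ωB97M-V/def2-TZVP//B3LYP-D3(BJ)/def2-SVP in the gas phase. Enthalpy gives a barrier that comes to 5.9 kcal/mol above the separated molecules, in enthalpy at ωB97M-V/def2-TZVP//B3LYP-D3(BJ)/def2-SVP in the gas phase. The free energy of activation is the difference in free energy between the transition state and the starting state, at a stated temperature and standard state. For this step the harmonic treatment yields a barrier that comes to 17.4 kcal/mol above the separated molecules, in free energy (harmonic, 1 atm) at ωB97M-V/def2-TZVP//B3LYP-D3(BJ)/def2-SVP in the gas phase. Treating the low modes after Grimme gives a barrier that comes to 18.6 kcal/mol above the separated molecules, in free energy (low modes after Grimme, 1 atm) at ωB97M-V/def2-TZVP//B3LYP-D3(BJ)/def2-SVP in the gas phase. With the molar standard state, the harmonic treatment shows a barrier that comes to 15.5 kcal/mol above the separated molecules, in free energy (harmonic, 1 M) at ωB97M-V/def2-TZVP//B3LYP-D3(BJ)/def2-SVP in the gas phase. The low modes after Grimme at that standard state give a barrier that comes to 16.7 kcal/mol above the separated molecules, in free energy (low modes after Grimme, 1 M) at ωB97M-V/def2-TZVP//B3LYP-D3(BJ)/def2-SVP in the gas phase.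

From where is the barrier counted? Two partners offer two zeros: the separated molecules and the complex that they form. Every barrier so far stands on the separated molecules. Counted from the complex, the saddle point shows a barrier that comes to 10.0 kcal/mol above the complex of the two partners, in electronic energy at ωB97M-V/def2-TZVP//B3LYP-D3(BJ)/def2-SVP in the gas phase. The harmonic free energy from that zero gives a barrier that comes to 12.8 kcal/mol above the complex of the two partners, in free energy (harmonic, 1 atm) at ωB97M-V/def2-TZVP//B3LYP-D3(BJ)/def2-SVP in the gas phase. Low modes after Grimme bring a barrier that comes to 11.3 kcal/mol above the complex of the two partners, in free energy (low modes after Grimme, 1 atm) at ωB97M-V/def2-TZVP//B3LYP-D3(BJ)/def2-SVP in the gas phase.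

The path leads on to the product. The step ends at a reaction energy that comes to -115.7 kcal/mol between the minima at the two ends of the path, in electronic energy at ωB97M-V/def2-TZVP//B3LYP-D3(BJ)/def2-SVP in the gas phase. The geometry method returns a reaction energy that comes to -110.6 kcal/mol between the minima at the two ends of the path, in electronic energy at B3LYP-D3(BJ)/def2-SVP in the gas phase. The relaxed species give a reaction energy that comes to -120.0 kcal/mol between the separate, relaxed molecules of the two sides, in electronic energy at ωB97M-V/def2-TZVP//B3LYP-D3(BJ)/def2-SVP in the gas phase. The blind forecast of -76.0 kcal/mol for the reaction energy in electronic energy between the separate, relaxed molecules of the two sides at ωB97M-V/def2-TZVP//B3LYP-D3(BJ)/def2-SVP in the gas phase proved 44.0 kcal/mol too high.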